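In `[H]/[N:6]=[CH:2]/[CH:8]=[CH:9]/N`, C9 carries an amino group and is joined by a double bond to C8, while C2 is joined by a double bond to N6, and N6 carries a hydrogen. The chain of C2, C8 and C9 thus links N6 to the amino group. In `C=[CH:1]C`, C1 bears a methyl group, a methylene end and the hydrogen H1. The product `C=[C:1](C)[CH:9](N)/[CH:8]=[CH:2]\[NH2:6]` shows what has to change. The new bond C9-C1 forms, C1-H1 breaks, and the new bond N6-H1 forms, which moves H1 from C1 to N6. N6-C2 drops to a single bond, C8-C2 rises to a double bond, and C9-C8 drops to a single bond. C9 retains its amino group, and C1 retains its methyl group and methylene end. At the saddle point, the reacting atoms C1, H1, N6, C2, C8 and C9 form a ring of six atoms.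

This saddle point and the minima on both sides were optimised at B3LYP-D3(BJ)/def2-SVP; each other level named here is a single point on those structures. How high is the barrier at the level of the optimisation, what do the other two levels give for this saddle point, and how far does each lie from the first value?

Barriers are counted from the separated molecules; unless something else is named they are given in electronic energy, in the gas phase, at B3LYP-D3(BJ)/def2-SVP. For this hydrogen transfer with carbon-carbon bond formation, the calculation arrives at a barrier in electronic energy above the separated molecules at B3LYP-D3(BJ)/def2-SVP in the gas phase that comes to 31.2 kcal/mol. Single points on the same structures then yield a barrier in electronic energy above the separated molecules at B3LYP/def2-SVP//B3LYP-D3(BJ)/def2-SVP in the gas phase that comes to 39.0 kcal/mol. The remaining level yields a barrier in electronic energy above the separated molecules at ωB97M-V/def2-TZVP//B3LYP-D3(BJ)/def2-SVP in the gas phase that comes to 38.4 kcal/mol.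

The shifts come next, in the same order of levels. In electronic energy in the gas phase, the change from B3LYP-D3(BJ)/def2-SVP to B3LYP/def2-SVP//B3LYP-D3(BJ)/def2-SVP raises the barrier, counted from the separated molecules, by 7.8 kcal/mol. For the remaining level, in electronic energy in the gas phase, the change from B3LYP-D3(BJ)/def2-SVP to ωB97M-V/def2-TZVP//B3LYP-D3(BJ)/def2-SVP raises the barrier, counted from the separated molecules, by 7.2 kcal/mol.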